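In `C1CC([C:2]([CH:7]=[C:5]=[O:3])=[O:1])C1` a cyclobutyl ring stands on C2, the ketone carbon, which has O1 as its carbonyl oxygen. The other neighbour of C2 is C7, a carbon with one hydrogen, and C7 is double-bonded to C5, the ketene carbon that carries O3. In `C[C:10](C(F)(F)F)=[O:6]` the carbonyl carbon C10 carries a methyl group and a trifluoromethyl group, with O6 as its oxygen. The whole step as drawn: `C1CC([C:2]([CH:7]=[C:5]=[O:3])=[O:1])C1.C[C:10](C(F)(F)F)=[O:6]>>C[C@:10]1(C(F)(F)F)[O:1][C:2](C2CCC2)=[CH:7][C:5](=[O:3])[O:6]1`. As drawn, from left to right, this step is a [4+2] cycloaddition of an alpha-oxoketene with a carbonyl compound to a 1,3-dioxin-4-one.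

In the ketene molecule the reacting chain runs O1, C2, C7, C5: four atoms, with O1 and C5 as its two ends. The other molecule brings in two atoms, C10 and O6. Two bonds form: O1-C10 joins the ketone oxygen of one molecule to the carbonyl carbon of the other, and C5-O6 joins the ketene carbon to the remaining oxygen. The cyclobutyl ring stays on C2, and the methyl and trifluoromethyl groups stay on C10. Four drawn bonds change in the same step. O1-C2 drops to a single bond, C10-O6 drops to a single bond, and C7-C5 drops to a single bond. C2-C7 rises to a double bond. The product `C[C@@:10]1(C(F)(F)F)[O:6][C:5](=[O:3])[CH:7]=[C:2](C2CCC2)[O:1]1` holds a new six-membered ring made of C10, O1, C2, C7, C5 and O6. C10 is now a stereocentre bearing two ring oxygens, the methyl group and the trifluoromethyl group, and C5 bears O3 as a carbonyl oxygen beside ring oxygen O6.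

On geometries from B3LYP-D3(BJ)/def2-SVP throughout: electronic energies in the gas phase, with barriers from the complex of the two partners. Counted from the separated molecules this step's barrier at B3LYP/def2-SVP is 1.0 kcal/mol: the two first bind to a complex 4.5 kcal/mol below them, and it is from that complex that the climb to the saddle point starts; so the barriers here count from it. The depth of the complex is no sharp number here: in a double-zeta basis close partners borrow each other's basis functions, and that lowers both the complex and the transition state by a few kcal/mol against the separated molecules. This step's barrier is 5.5 kcal/mol at B3LYP/def2-SVP and 5.1 kcal/mol at B3LYP-D3(BJ)/def2-SVP: it moves by -0.4 kcal/mol. Of its class 248 steps are computed alike: for them that move has a median of -0.7 kcal/mol, and eight of ten lie between -1.7 kcal/mol and +1.4 kcal/mol: this step lies inside that span. The barrier at B3LYP/def2-SVP with the class's median added came within 2.1 kcal/mol of the barrier at B3LYP-D3(BJ)/def2-SVP in eight of ten or more of these steps: allow for as much on a next step of the class. On this step itself 5.5 kcal/mol with the median added gives 4.8 kcal/mol, 0.3 kcal/mol from the 5.1 kcal/mol at B3LYP-D3(BJ)/def2-SVP: within that allowance; with nothing added the two barriers lie 0.4 kcal/mol apart; this step is itself among the 248 steps counted.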